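Question: for the step `CC(=O)/[CH:5]=[N+:1](\C)[CH2-:7].C/[CH:2]=[CH:8]\C(F)(F)F>>CC(=O)[C@H:5]1[N:1](C)[CH2:7][C@@H:8](C(F)(F)F)[C@H:2]1C`, which bonds change, how far have they come at the transition state, and how high is the barrier?

Two bonds have to form, C5-C2 and C7-C8, and the double bonds C2-C8 and C5-N1 drop to single bonds. No bond is drawn as lost outright. C5 joins C2 and C7 joins C8, so a ring closes through N1. As drawn, from left to right, this step is a 1,3-dipolar cycloaddition of an azomethine ylide to an alkene. Partner A is `[CH2-:7]/[N+:1](C)=[CH:5]/C(C)=O`, which bears N1, C5 and C7, and partner B is `C/[CH:2]=[CH:8]\C(F)(F)F`, which bears C2 and C8.

Now the groups on the reacting atoms. In partner A, C5 carries a carbonyl group that bears a methyl group, C7 is a methylene end with the formal negative charge, and N1 carries a methyl group and the formal positive charge. In partner B, C2 carries a methyl group and C8 a trifluoromethyl group. The two ends of each partner differ, so three questions are open. Does one new bond come further than the other at the saddle point? Which partner gives up electrons? Where does the saddle point lie between the two ends of the path?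

The transition state, of endo shape and with the acetyl carbonyl group s-cis to the C5-N1 double bond, has a single imaginary frequency of 311i cm-1. Its forming bonds measure 2.43 Å for C5-C2 and 2.32 Å for C7-C8 at the transition state. To compare them by their progress, a definition is needed: by bond order is meant the Wiberg bond order in the IAO basis, by charge the IAO charge, at B3LYP-D3(BJ)/def2-SVP. The two forming bonds reach a bond order of 0.27 for C5-C2 at the transition state and a bond order of 0.30 for C7-C8. C5-C2 has covered 27% of the way to its product bond order, and C7-C8 has covered 29% of the way to its product bond order. Which of them has come further? C7-C8 and C5-C2 are about equally far along at the transition state, with a synchronicity of 0.96 at the transition state. And the motion at the saddle point? Of the stretching of the two forming bonds in the imaginary mode, C5-C2 makes up 40%. Two bonds already present in the drawing stand at a bond order of 1.54 for C2-C8 at the transition state and a bond order of 1.39 for C7-N1.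

Which partner gives electrons? Partner A has given up 0.14 e of charge at the transition state, and partner B has taken up 0.14 e of charge at the transition state.

Where on the path does this structure stand? The transition state is early, and along the path the bonds change in one stage.

The energy question remains: how high is the climb, and where does the step end? For these numbers, here the level is ωB97M-V/def2-TZVP//B3LYP-D3(BJ)/def2-SVP in the gas phase, energies are told in free energy (low modes after Grimme, 1 M) and a barrier is measured from the separated molecules, save where something else is named. The calculation puts the step at a 14.3 kcal/mol barrier at ωB97M-V/def2-TZVP//B3LYP-D3(BJ)/def2-SVP in the gas phase, in free energy (low modes after Grimme, 1 M), above the separated molecules. The step ends with a reaction energy of -42.7 kcal/mol at ωB97M-V/def2-TZVP//B3LYP-D3(BJ)/def2-SVP in the gas phase, in free energy (low modes after Grimme, 1 M), between the separate, relaxed molecules of the two sides.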